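`C/[N:8]=[C:5](\C)[O:1][c:3]1cccc(-c2ccoc2)c1`

I start with what sits on the reacting atoms. N8 carries a methyl group and is double-bonded to C5. C5 carries a second methyl group and O1. O1 is bound to C3, a carbon of a benzene ring. That ring bears a furan ring meta to C3. I write the step down: `C/[N:8]=[C:5](\C)[O:1][c:3]1cccc(-c2ccoc2)c1>>C[N:8]([C:5](C)=[O:1])[c:3]1cccc(-c2ccoc2)c1`.

The step drawn here, read from left to right, is a Chapman rearrangement.

I read the changes off the drawing. C3-N8 forms. C3-O1 breaks. O1-C5 rises to a double bond. C5-N8 drops to a single bond. So the benzene ring moves from O1 to N8.

What should this cost? The forecaster reasoned that N8 was only moderately nucleophilic. It reasoned that the ring carried no strong activating group. The forecaster reasoned that the arrangement of N8, C5, O1 and C3 in the transition state would cost energy. From those points the forecaster inferred a figure for the barrier.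

What about the sequence? The forecaster expected a path like nucleophilic attack on an aryl ring. The ring would have to accept N8 before it could let O1 go. So C3-N8 should change before C3-O1. The forecaster expected two stages, an addition-like stage and then a cleavage stage. The forecaster thought the forming carbonyl would pull the transition state early. It expected the geometric demands of the reacting atoms to offset that pull. So the transition state should be central.

Now I fix my terms: energies are given in electronic energy at B3LYP-D3(BJ)/def2-SVP in the gas phase, unless something else is named, and a barrier is counted from the minimum at the reactant end of the path. Also, by bond order is meant the Wiberg bond order in the IAO basis, by charge the IAO charge.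

I take C3-N8 and C3-O1 on the way up. 27% into the stretch of the path in which the bonds change, the electronic energy at B3LYP-D3(BJ)/def2-SVP in the gas phase stands at 35.1 kcal/mol above the minimum at the reactant end of the path; C3-N8 is 1.97 Å long (bond order 0.27), C3-O1 is 1.56 Å long (0.78).

Where does the transition state lie? The transition state lies at 42% of the stretch of the path in which the bonds change.

For the climb to it, the calculation gives a 40.5 kcal/mol barrier in electronic energy above the minimum at the reactant end of the path at B3LYP-D3(BJ)/def2-SVP in the gas phase. Beside that stands a 40.8 kcal/mol barrier in electronic energy above the minimum at the reactant end of the path at ωB97M-V/def2-TZVP//B3LYP-D3(BJ)/def2-SVP in the gas phase.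

On the height, the blind forecast of 42.0 kcal/mol for the barrier in electronic energy above the minimum at the reactant end of the path at B3LYP-D3(BJ)/def2-SVP in the gas phase came out 1.5 kcal/mol too high, which counts as a hit. The blind forecast that the transition state would be central holds: judged by how far the bond changes have come, the transition state is central.

Do C3-N8 and C3-O1 change together or one after the other? C3-N8 reaches half of its change at 43% of the stretch of the path in which the bonds change, and C3-O1 reaches half of its change at 47% of that stretch.

The blind forecast that C3-N8 would change before C3-O1 along the path stays open: the calculation does not settle it. The forecast that the path would run in two stages does not hold: along the path the bonds change in one stage.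

I look once more at C3-N8 and C3-O1. 75% into the stretch of the path in which the bonds change, the electronic energy at B3LYP-D3(BJ)/def2-SVP in the gas phase stands at 17.1 kcal/mol above the minimum at the reactant end of the path; C3-N8 is 1.57 Å long (bond order 0.89), C3-O1 is 2.05 Å long (0.13).

The point at 75% of that stretch is not the path's end: its energy stands 36.4 kcal/mol above the minimum at the product end of the path. Then comes a reaction energy in electronic energy between the minima at the two ends of the path at B3LYP-D3(BJ)/def2-SVP in the gas phase that comes to -19.3 kcal/mol.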